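Look at `[H]/N=[CH:3]/[O:4][CH2:1][O:9]C` with me and ask what a forecaster, given only the drawn structures, would think first. The forecaster pictured the methoxy oxygen passing from the acetal carbon to the imidate carbon inside a small ring. It reasoned that such a four-centre exchange should suit orbital overlap poorly, and that the ring would force awkward angles. The forecaster therefore expected an expensive step. It thought that some charge separation along the way would ease the cost, but that this help should leave the penalty of the small ring in place. What of the geometry? The forecaster mistakenly took the two carbons that would share the travelling oxygen to be alike, though one is saturated and the other is doubly bonded to nitrogen, and so reasoned that both of that oxygen's partial bonds should be stretched and roughly equal. The forecaster argued that the supposedly even-handed nature of this exchange should put the transition state midway along the path.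

Now read the structures yourself before any number comes in. In the reactant, O4 links C3 to C1, and C1 carries the methoxy oxygen O9. The products are `[CH2:1]=[O:4]` and `[H]/N=[CH:3]/[O:9]C`. C3-O9 forms. C3-O4 breaks, and C1-O9 breaks. O4 stays on C1 and ends as the carbonyl oxygen of the small product. The reacting atoms C3, O4, C1 and O9 make a ring of four atoms at the transition state.

Where does the new bond stand at the saddle point? The optimised structure has a C3-O9 distance of 1.66 Å at the transition state, on its way to a C3-O9 distance of 1.34 Å at the product end of the path. On that contact, the blind forecast of 1.95 Å for C3-O9 at the transition state came out 0.29 Å too long.

And the bond that O9 gives up? It starts from a C1-O9 distance of 1.38 Å at the reactant end of the path, and the saddle point shows a C1-O9 distance of 1.57 Å at the transition state. The forecast of 1.95 Å for C1-O9 came out 0.38 Å too long.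

The third bond of the exchange is C3-O4. You find a C3-O4 distance of 1.35 Å at the reactant end of the path and a C3-O4 distance of 1.84 Å at the transition state. Setting the two bonds at C3 side by side, C3-O9 at the transition state, 1.66 Å, is shorter than C3-O4, 1.84 Å.

Lengths are one measure; how much bonding is left is another. A word on definitions: bond orders are Wiberg bond orders in the IAO basis and charges are IAO charges, at B3LYP-D3(BJ)/def2-SVP. In these terms C3-O9 stands at 54% of its change in bond order at the transition state, and C3-O4 stands at 62% of its change in bond order. For the bond at the acetal carbon, C1-O9 stands at 31% of its change in bond order. The fourth side of the ring appears as C1-O4 with a bond order of 1.23. Do the charges move with this? On the leaving side the calculation finds -0.34 e on O4 at the reactant end of the path and -0.54 e on O4 at the transition state. The travelling oxygen carries -0.38 e on O9 at the reactant end of the path and -0.26 e on O9 at the transition state.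

How does the whole path look? Along the path the bonds change in one stage, and along the path C3-O4 and C3-O9 change together. Averaged over the ring, the three forming and breaking bonds have made 49% of their change in bond order on average at the transition state, with a synchronicity of 0.82 at the transition state. As to where the saddle point lies, the blind forecast that the transition state would be central holds: the transition state is central.

That leaves the energies, and you need the convention for them: the level is ωB97M-V/def2-TZVP//B3LYP-D3(BJ)/def2-SVP in the gas phase and the energies are given in electronic energy, unless something else is named; a barrier is counted from the minimum at the reactant end of the path. From end to end the step comes with a reaction energy of 9.2 kcal/mol in electronic energy between the minima at the two ends of the path at ωB97M-V/def2-TZVP//B3LYP-D3(BJ)/def2-SVP in the gas phase. How high is the climb? Two other functionals can be asked on the same geometries. One yields a 61.6 kcal/mol barrier in electronic energy above the minimum at the reactant end of the path at B3LYP-D3(BJ)/def2-SVP in the gas phase. Another yields a 63.3 kcal/mol barrier in electronic energy above the minimum at the reactant end of the path at M06-2X/def2-TZVP//B3LYP-D3(BJ)/def2-SVP in the gas phase. The reference method returns a 61.2 kcal/mol barrier in electronic energy above the minimum at the reactant end of the path at ωB97M-V/def2-TZVP//B3LYP-D3(BJ)/def2-SVP in the gas phase. For this height, the blind forecast of 42.0 kcal/mol for the barrier in electronic energy above the minimum at the reactant end of the path at ωB97M-V/def2-TZVP//B3LYP-D3(BJ)/def2-SVP in the gas phase came out 19.2 kcal/mol too low.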